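Notes to self on this azide and this alkyne. Read the groups first. The azide `C=C[N:7]=[N+:5]=[N-:4]` is a chain of three nitrogens: N7 carries the vinyl group, N5 stands in the middle with the formal plus charge, and N4 is the bare terminal nitrogen with the formal minus charge. The alkyne `CC(=O)N(C)C[C:2]#[CH:6]` has two different ends. C6 carries a hydrogen, and C2 carries a methylene group that leads on to an amide nitrogen bearing a methyl and an acetyl group.

The two ends of the azide, N7 and N4, have to bond to the two ends of the alkyne, C2 and C6, and there are two ways to pair them. One pairing, as drawn: `C=C[N:7]=[N+:5]=[N-:4].CC(=O)N(C)C[C:2]#[CH:6]>>C=C[n:7]1[n:5][n:4][cH:6][c:2]1CN(C)C(C)=O`. Here N7-C2 forms and N4-C6 forms, giving `C=Cn1nncc1CN(C)C(C)=O`. Call this the substituted carbon at substituted nitrogen path. The other pairing: `C=C[N:7]=[N+:5]=[N-:4].CC(=O)N(C)C[C:2]#[CH:6]>>C=C[n:7]1[n:5][n:4][c:2](CN(C)C(C)=O)[cH:6]1`. Here N7-C6 forms and N4-C2 forms, giving `C=C[n:7]1[cH:6][c:2](CN(C)C(C)=O)[n:4][n:5]1`. Call this the substituted carbon at terminal nitrogen path. Either way the product has a five-membered ring of three nitrogens and two carbons. In `C=C[n:7]1[n:5][n:4][cH:6][c:2]1CN(C)C(C)=O` the ring atoms bearing the vinyl and amidomethyl groups are neighbours. In `C=C[n:7]1[cH:6][c:2](CN(C)C(C)=O)[n:4][n:5]1` C6 stands between them.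

Now the blind forecast, made from the structures alone. The forecaster reasoned, mistakenly, that the vinyl group on N7 would make N4 the nucleophilic end of the azide; that end is in fact the substituted nitrogen, N7. It reasoned that the amidomethyl group would polarize the triple bond and make C2 the electrophilic site. The forecaster argued that this supposed match would pair N4 with C2 and N7 with C6. The forecaster thought that the other pairing would bring the amidomethyl and vinyl groups together at adjacent ring positions, which would raise its barrier. The forecaster judged that neither effect would be large. The forecaster expected that the path with the substituted carbon at the terminal nitrogen would have the lower barrier, and it guessed a figure for the gap.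

Time for energies: here the level is ωB97M-V/def2-TZVP//B3LYP-D3(BJ)/def2-SVP in the gas phase, energies are told in electronic energy and a barrier is measured from the separated molecules, save where something else is named. The blind forecast that the substituted carbon at terminal nitrogen path would have the lower barrier does not hold: the barrier in electronic energy above the separated molecules at ωB97M-V/def2-TZVP//B3LYP-D3(BJ)/def2-SVP in the gas phase on the substituted carbon at terminal nitrogen path, 19.0 kcal/mol, is higher than that on the substituted carbon at substituted nitrogen path, 17.3 kcal/mol. As for the size of the gap, the blind forecast of 1.5 kcal/mol for the gap by which the substituted carbon at terminal nitrogen path would lie below the other, both barriers taken in electronic energy above the separated molecules at ωB97M-V/def2-TZVP//B3LYP-D3(BJ)/def2-SVP in the gas phase, came out 3.2 kcal/mol too large.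

The substituted carbon at substituted nitrogen path is favoured over the substituted carbon at terminal nitrogen path, of the paths computed. Putting a figure on it, the barrier in electronic energy above the separated molecules at ωB97M-V/def2-TZVP//B3LYP-D3(BJ)/def2-SVP in the gas phase of the substituted carbon at substituted nitrogen path lies 1.7 kcal/mol below that of the substituted carbon at terminal nitrogen path.

Next, the transition states themselves. For the vocabulary, the bond orders are of Wiberg's kind, in the IAO basis and the charges are IAO charges, at B3LYP-D3(BJ)/def2-SVP. Where on the path do they stand? The transition state is early in both paths. The two paths are about the same in the mean share of their change in bond order that the two forming bonds have made, the charge on N7 and the charge on N4, all at the transition state.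

What differs, then? One question is how evenly the two forming bonds move on each path. The synchronicity at the transition state of the substituted carbon at substituted nitrogen path, 0.92, is smaller than that at the transition state of the substituted carbon at terminal nitrogen path, 0.98. At the transition state of the substituted carbon at terminal nitrogen path, N4-C2 and N7-C6 are about equally far along.

Charges on the two alkyne carbons come next. Keep in mind that C2 is the carbon with the amidomethyl group and C6 the one with the hydrogen. The optimised structure on the path joining C2 to N7 has -0.01 e on C2 at the transition state of the substituted carbon at substituted nitrogen path and -0.22 e on C6. The path joining C2 to N4 has -0.05 e on C2 at the transition state of the substituted carbon at terminal nitrogen path and -0.18 e on C6.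

Each path then runs on to its own ring product. At that end of the two paths, the reaction energy in electronic energy between the separate, relaxed molecules of the two sides at ωB97M-V/def2-TZVP//B3LYP-D3(BJ)/def2-SVP in the gas phase on the substituted carbon at substituted nitrogen path, -75.3 kcal/mol, is higher than that on the substituted carbon at terminal nitrogen path, -76.5 kcal/mol.

One further pair of barriers for these notes: the barrier in electronic energy above the separated molecules at B3LYP-D3(BJ)/def2-SVP in the gas phase on the substituted carbon at terminal nitrogen path, 12.7 kcal/mol, is higher than that on the substituted carbon at substituted nitrogen path, 10.1 kcal/mol.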